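Two bonds have to form and one has to break in `C[C-:3]=[N+:5]=[C:9](C)O.C[CH3:2]>>C/[C:3](=[N:5]/[CH:9](C)O)[CH2:2]C`. C2-C3 forms, joining C2 of `C[CH3:2]` to C3. C9-H2 forms as well, and C2-H2 breaks: H2 leaves C2 and ends up on C9. C9-N5 drops to a single bond.

What do the drawn structures say about the atoms involved? In `C[C-:3]=[N+:5]=[C:9](C)O`, C3, N5 and C9 make up a chain joined by double bonds, with a formal negative charge on C3 and a formal positive charge on N5. C3 carries a methyl group; C9 carries a methyl group and a hydroxyl group. In the product both formal charges are gone: C3 carries its methyl group and an ethyl group and keeps its double bond to N5, while C9 carries the methyl group, the hydroxyl group and the former H2.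

How high is the barrier of this step, and what does each level make of it? The saddle point and the minima on both sides were optimised at B3LYP-D3(BJ)/def2-SVP, and that level is the geometry's own. Every other level here is a single point on those geometries.

What height does the step have where its geometry was found? For all that comes now, barriers are counted from the separated molecules; unless something else is named they are given in electronic energy, in the gas phase, at B3LYP-D3(BJ)/def2-SVP. The calculation gives a barrier of 37.6 kcal/mol in electronic energy above the separated molecules at B3LYP-D3(BJ)/def2-SVP in the gas phase.

What does B3LYP/def2-SVP make of the same saddle point? The single points give a barrier of 43.0 kcal/mol in electronic energy above the separated molecules at B3LYP/def2-SVP//B3LYP-D3(BJ)/def2-SVP in the gas phase.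

Next, what does M06-2X/def2-TZVP give for this step? Here the calculation arrives at a barrier of 43.3 kcal/mol in electronic energy above the separated molecules at M06-2X/def2-TZVP//B3LYP-D3(BJ)/def2-SVP in the gas phase.

And ωB97M-V/def2-TZVP, the last of the three? For this saddle point the single points come to a barrier of 42.2 kcal/mol in electronic energy above the separated molecules at ωB97M-V/def2-TZVP//B3LYP-D3(BJ)/def2-SVP in the gas phase.

With the barriers told, how large is each shift against the geometry's own level? Take the levels in the same order. Going from B3LYP-D3(BJ)/def2-SVP to B3LYP/def2-SVP//B3LYP-D3(BJ)/def2-SVP, in electronic energy in the gas phase, raises the barrier, counted from the separated molecules, by 5.4 kcal/mol. For the next level, going from B3LYP-D3(BJ)/def2-SVP to M06-2X/def2-TZVP//B3LYP-D3(BJ)/def2-SVP, in electronic energy in the gas phase, raises the barrier, counted from the separated molecules, by 5.7 kcal/mol. And for the remaining level, going from B3LYP-D3(BJ)/def2-SVP to ωB97M-V/def2-TZVP//B3LYP-D3(BJ)/def2-SVP, in electronic energy in the gas phase, raises the barrier, counted from the separated molecules, by 4.5 kcal/mol.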